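Student: When people quote "the barrier" for this step, which number do they mean, and how many numbers are there?

Tutor: Begin with the bonds, and read them off the labels in `C[C:9]([C-:3](C#N)[N+:5](c1ccncc1)=[CH2:1])=[O:7]>>C[C:9]1=[C:3](C#N)[N:5](c2ccncc2)[CH2:1][O:7]1`. One new bond is drawn, C1-O7, and no bond is drawn as breaking. Around it the drawing rearranges: C3-C9 rises to a double bond, N5-C1 drops to a single bond, and C9-O7 drops to a single bond. The reactant as drawn carries a formal positive charge on N5 and a formal negative charge on C3, and the product carries neither. The cyano group stays on C3 and the pyridine ring stays on N5. The product holds a five-membered ring with one oxygen and one nitrogen in it.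

The step drawn here, read from left to right, is a ring closure of an acyl azomethine ylide to a 4-oxazoline.

Three questions open up from these structures. How high is the saddle point between the two minima? Does that height change when the same geometries go to another level? And where does the step end, in energy, relative to its start?

Any barrier needs a convention before it means anything. In this answer, unless the sentence names something else, read every energy as electronic energy at ωB97M-V/def2-TZVP on geometries from B3LYP-D3(BJ)/def2-SVP in the gas phase and every barrier as measured from the minimum at the reactant end of the path. Reaching the saddle point takes a barrier of 4.0 kcal/mol above the minimum at the reactant end of the path, in electronic energy at ωB97M-V/def2-TZVP//B3LYP-D3(BJ)/def2-SVP in the gas phase.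

That is one number for one saddle point. Keep the structures fixed, change only the level, and a row of numbers appears, each correct on its own terms. Side by side, the barrier in electronic energy above the minimum at the reactant end of the path in the gas phase, always with the saddle point and the minima on both sides as optimised at B3LYP-D3(BJ)/def2-SVP, comes to 5.1 kcal/mol at B3LYP-D3(BJ)/def2-SVP, 4.4 kcal/mol at B3LYP-D3(BJ)/6-31G(d), 4.9 kcal/mol at B3LYP-D3(BJ)/def2-TZVP, 5.8 kcal/mol at M06-2X/6-31G(d) and 4.0 kcal/mol at ωB97M-V/def2-TZVP.

Now hold the levels, one at a time, against the level that produced the geometries. First, with B3LYP-D3(BJ)/def2-SVP as the reference, B3LYP-D3(BJ)/6-31G(d)//B3LYP-D3(BJ)/def2-SVP moves the barrier, counted from the minimum at the reactant end of the path, by no more than 0.7 kcal/mol, in electronic energy in the gas phase: the two values count as about the same. Next, with B3LYP-D3(BJ)/def2-SVP as the reference, B3LYP-D3(BJ)/def2-TZVP//B3LYP-D3(BJ)/def2-SVP moves the barrier, counted from the minimum at the reactant end of the path, by no more than 0.2 kcal/mol, in electronic energy in the gas phase: the two values count as about the same. Then, with B3LYP-D3(BJ)/def2-SVP as the reference, M06-2X/6-31G(d)//B3LYP-D3(BJ)/def2-SVP moves the barrier, counted from the minimum at the reactant end of the path, by no more than 0.7 kcal/mol, in electronic energy in the gas phase: the two values count as about the same.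

The last question leaves the saddle point behind and compares the two ends of the path. The ring closure shows a reaction energy of -12.1 kcal/mol between the minima at the two ends of the path, in electronic energy at B3LYP-D3(BJ)/def2-SVP in the gas phase. The path ends with a reaction energy of -15.1 kcal/mol between the minima at the two ends of the path, in electronic energy at ωB97M-V/def2-TZVP//B3LYP-D3(BJ)/def2-SVP in the gas phase.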